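Can you walk me along the path of this reaction?

Gladly, and we begin with the drawing: `[CH:9]#[N+:8][CH2-:6].CC(C)(C)O/[CH:4]=[CH:2]/C>>CC(C)(C)O[C@H:4]1[CH:9]=[N:8][CH2:6][C@@H:2]1C`. Take the alkene first. C4 carries the oxygen of the tert-butoxy group, and C2, at the other end of the double bond, carries a methyl group. Each of the two also holds one hydrogen. In the other molecule, C9 is a terminal carbon with one hydrogen, triply bonded to N8, which bears the formal positive charge. On its other side N8 is joined to C6, a methylene end with the formal negative charge.

Now compare the two sides of the arrow. C9-C4 forms, C6-C2 forms, C9-N8 drops to a double bond, and C4-C2 drops to a single bond. The three atoms C9, N8 and C6 make a chain, and its two ends are the atoms that reach the alkene: C9 goes to C4 and C6 goes to C2. The methyl group stays on C2 and the tert-butoxy group stays on C4, so each new bond lands on a carbon that bears one of these groups. The product as drawn holds a five-membered ring with one nitrogen atom in it. Inside that ring N8 stands between C9 and C6, and the tert-butoxy group and the methyl group sit on neighbouring carbons, both of them drawn as stereocentres.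

As drawn, from left to right, this step is a 1,3-dipolar cycloaddition of a nitrile ylide to an alkene.

The path has a single stage. Let us walk it from the reactant end onward. To read it we need two settings. The bond orders are of Wiberg's kind, in the IAO basis and the charges are IAO charges. The setting, unless another is named: electronic energy, B3LYP-D3(BJ)/def2-SVP, the gas phase, with a barrier measured from the complex of the two partners.

Keep your eye on C9-C4 and C6-C2 as we go. The point at 3% of the stretch of the path in which the bonds change has an electronic energy at B3LYP-D3(BJ)/def2-SVP in the gas phase of 7.8 kcal/mol above the complex of the two partners, with 2.79 Å for C9-C4 (bond order 0.06), 2.66 Å for C6-C2 (0.06).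

Where does the transition state lie? The transition state lies at 31% of the stretch of the path in which the bonds change.

How high is that saddle point? The calculation finds a 13.8 kcal/mol barrier at B3LYP-D3(BJ)/def2-SVP in the gas phase, in electronic energy, above the complex of the two partners. Beside it stands a 15.2 kcal/mol barrier at ωB97M-V/def2-TZVP//B3LYP-D3(BJ)/def2-SVP in the gas phase, in electronic energy, above the complex of the two partners.

How far have the two forming bonds come there? The two forming bonds have made 27% of their change in bond order at the transition state, on average: by that measure (under 40% early, over 60% late) it is early; where it lies on the way, in per cent of the stretch, is another measure.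

Look once more at C9-C4 and C6-C2. The point at 49% of the stretch of the path in which the bonds change has an electronic energy at B3LYP-D3(BJ)/def2-SVP in the gas phase of 7.4 kcal/mol above the complex of the two partners, with 2.37 Å for C9-C4 (bond order 0.45), 2.06 Å for C6-C2 (0.61). The path goes on beyond the point at 49% of that stretch: the energy there is still 66.6 kcal/mol above the minimum at the product end of the path. For the whole step, the calculation gives a reaction energy of -59.2 kcal/mol at B3LYP-D3(BJ)/def2-SVP in the gas phase, in electronic energy, between the minima at the two ends of the path. B3LYP-D3(BJ)/def2-SVP puts this step's reaction energy too high: on the same geometries ωB97M-V/def2-TZVP gives -67.6 kcal/mol.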